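Let us start at the reactant end of the path, with the structure on the left of this reaction: `O=[N+]([O-])c1cccc([C:3]2=[CH:9][C:7](=O)[CH2:1]2)c1>>O=[N+]([O-])c1cccc([C:3]([CH:9]=[C:7]=O)=[CH2:1])c1`. Take the left side slowly, and have your pencil ready. What do you see there? A four-membered ring and a benzene ring, joined by a single bond, and the benzene ring carries a nitro group meta to that link. Now walk round the small ring by its labels. C3 holds the aryl group and is double-bonded to C9. C9 carries one hydrogen and is bonded to C7, the carbonyl carbon. C7 is bonded to C1, a methylene carbon, and C1 is joined back to C3.

Now look across the arrow. What has gone? C7-C1 breaks, and the four-membered ring is open. What else do you read off the drawing? C7-C9 rises to a double bond, C3-C1 rises to a double bond, and C9-C3 drops to a single bond. C7 keeps its oxygen, and C1 is now a terminal methylene. Count the hydrogens on C1 and C9 and you find the same numbers on both sides. The aryl group with its nitro group is drawn alike on both sides as well.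

As drawn, from left to right, this step is an electrocyclic ring opening of a cyclobutenone to a vinylketene.

That much you can get from the drawing alone. What it leaves open, we will ask as we go along the path. You need two conventions for that walk. The first is this: the setting, unless another is named: electronic energy, B3LYP-D3(BJ)/def2-SVP, the gas phase; a barrier is measured from the minimum at the reactant end of the path. The second is short: the bond orders are of Wiberg's kind, in the IAO basis. The path runs in one stage.

Keep your eye on C7-C1 now. Once 26% of the stretch of the path in which the bonds change lies behind, the electronic energy at B3LYP-D3(BJ)/def2-SVP in the gas phase has come to 17.2 kcal/mol above the minimum at the reactant end of the path; C7-C1 measures 1.86 Å (bond order 0.73).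

Where does the transition state lie? The transition state lies at 55% of the stretch of the path in which the bonds change.

How high is it? The calculation finds a 25.1 kcal/mol barrier in electronic energy above the minimum at the reactant end of the path at B3LYP-D3(BJ)/def2-SVP in the gas phase. Beside it stands a 27.6 kcal/mol barrier in electronic energy above the minimum at the reactant end of the path at ωB97M-V/def2-TZVP//B3LYP-D3(BJ)/def2-SVP in the gas phase.

How far has the breaking bond come at that point? Early or late is judged here by the bond order: the breaking bond has come 56% of its way at the transition state (early under 40%, late over 60%), which makes it central; the place on the way, in per cent of the stretch, is a second measure.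

And where on the stretch does C7-C1 pass the midpoint of its change? C7-C1 reaches half of its change at 51% of the stretch of the path in which the bonds change.

Go on along the path and stay with C7-C1. Once 77% of the stretch of the path in which the bonds change lies behind, the electronic energy at B3LYP-D3(BJ)/def2-SVP in the gas phase has come to 20.2 kcal/mol above the minimum at the reactant end of the path; C7-C1 measures 2.28 Å (bond order 0.21).

From the point at 77% of that stretch the energy has 19.7 kcal/mol yet to fall to the minimum at the product end of the path. For the whole step, the calculation gives a reaction energy of 0.5 kcal/mol in electronic energy between the minima at the two ends of the path at B3LYP-D3(BJ)/def2-SVP in the gas phase.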